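Shown `CC(=O)O[C@@H]1C(C)(C)[C@@H:7]2[CH:9]=[N:8][C@H:5]1[N:1]=[N:4]2>>CC(=O)O[C@@H]1C(C)(C)[CH:7]=[CH:9][N:8]=[CH:5]1.[N:4]#[N:1]`, the forecaster pictured the bridge of N1 and N4 leaving as dinitrogen.

Before following that thought, what does the drawing itself settle? The reactant is bicyclic. N1 and N4 are doubly bonded to each other and span C5 and C7. Another bridge runs from C7 through C9 and N8 to C5. A third bridge holds two ring carbons: the one next to C7 bears two methyl groups, and the one next to C5 bears the ester group. Two bonds break, C7-N4 and N1-C5. N4-N1 rises to a triple bond, C7-C9 rises to a double bond, C5-N8 rises to a double bond, and N8-C9 drops to a single bond. What stays behind is the six-membered ring `CC(=O)O[C@H]1C=NC=CC1(C)C`, beside `N#N`.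

The step drawn here, read from left to right, is a retro-Diels-Alder loss of dinitrogen from the bicyclic adduct of an azine and an alkene.

What would a forecaster make of this with no calculation at hand? The forecaster reasoned that the triple bond of dinitrogen and the conjugation in the leftover ring should make the loss strongly exothermic. It argued that so exothermic a fragmentation would pass through an early transition state. The two breaking bonds should then be stretched only in part, and the new triple bond should have come only partway. The forecaster expected C7-N4 and N1-C5 to stretch to similar degrees. It expected C7-N4 to end up slightly longer, because the double bond growing at C7-C9 should gain from relief of the pyramid at C7. For the height of the barrier the forecaster reasoned from the ring left behind, which it mistakenly judged to be merely cross-conjugated; the ring is in fact a linearly conjugated azadiene.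

Each of those claims can be put to a test, and each test needs a number. How much energy lies between the two sides, and how high is the climb between them? Unless something else is named, barriers are counted from the reactant at its lowest located minimum and given in electronic energy, in the gas phase, at M06-2X/def2-TZVP//B3LYP-D3(BJ)/def2-SVP. Between the two ends of the step lies a reaction energy of -36.1 kcal/mol between the separate, relaxed molecules of the two sides, in electronic energy at M06-2X/def2-TZVP//B3LYP-D3(BJ)/def2-SVP in the gas phase. And the climb? The barrier in electronic energy above the reactant at its lowest located minimum in the gas phase, always with the saddle point and the minima on both sides as optimised at B3LYP-D3(BJ)/def2-SVP, comes to 8.5 kcal/mol at B3LYP-D3(BJ)/def2-SVP, 11.6 kcal/mol at PBE0-D3(BJ)/def2-TZVP, 12.6 kcal/mol at ωB97X-D/6-311+G(d,p), 13.8 kcal/mol at ωB97X-D/def2-SVP and 10.7 kcal/mol at M06-2X/def2-TZVP. The blind forecast of 28.0 kcal/mol for the barrier in electronic energy above the reactant at its lowest located minimum at M06-2X/def2-TZVP//B3LYP-D3(BJ)/def2-SVP in the gas phase lies 17.3 kcal/mol over the calculated value.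

Does a surrounding medium alter that height? The barrier, counted from the reactant at its lowest located minimum, rises by 2.0 kcal/mol on the way from the gas phase into a conductor-like polarizable continuum model of acetonitrile, at B3LYP-D3(BJ)/def2-SVP, in electronic energy. Likewise, the barrier, counted from the reactant at its lowest located minimum, rises by 2.5 kcal/mol on the way from the gas phase into the SMD (solvation model based on density) continuum model of acetonitrile, at B3LYP-D3(BJ)/def2-SVP, in electronic energy. A further pair of models comes next: the barrier, counted from the reactant at its lowest located minimum, rises by 1.1 kcal/mol on the way from the gas phase into a conductor-like polarizable continuum model of toluene, at B3LYP-D3(BJ)/def2-SVP, in electronic energy, and the barrier, counted from the reactant at its lowest located minimum, rises by 1.2 kcal/mol on the way from the gas phase into the SMD (solvation model based on density) continuum model of toluene, at B3LYP-D3(BJ)/def2-SVP, in electronic energy.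

A height says nothing yet about geometry. What has to be known next is how far the breaking bonds have stretched at the saddle point. Take C7-N4. The optimised structures have C7-N4 measuring 1.51 Å at the reactant end of the path, and the saddle point has C7-N4 measuring 1.87 Å at the transition state. The forecast of 1.95 Å for C7-N4 is 0.08 Å longer than the calculated value and counts as a hit.

Does the other bond behave alike? The same two points of the path give N1-C5 measuring 1.51 Å at the reactant end of the path and N1-C5 measuring 1.82 Å at the transition state. The forecast of 1.90 Å for N1-C5 is 0.08 Å longer than the calculated value and counts as a hit. Are the two bonds equal at that point? N1-C5 at the transition state, 1.82 Å, is shorter than C7-N4, 1.87 Å.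

Lengths alone leave open how much bonding survives, and they are silent on the other bonds that must change. The bond orders are of Wiberg's kind, in the IAO basis and the charges are IAO charges, at B3LYP-D3(BJ)/def2-SVP. How much of the two breaking bonds is left at the saddle point? The bond order of C7-N4 at the transition state, 0.55, and that of N1-C5, 0.56, are about the same. And the dinitrogen unit in the making? The saddle point has an N4-N1 bond order of 2.35 at the transition state. The ring bonds come in at a C7-C9 bond order of 1.27, a C5-N8 bond order of 1.30 and an N8-C9 bond order of 1.56.

Has charge moved while these bonds reorganise? The honest comparison sets each atom beside itself along the path. The calculation places -0.10 e on N4 at the reactant end of the path and -0.06 e on N4 at the transition state. Its neighbour in the bridge shows -0.11 e on N1 at the reactant end of the path and -0.07 e on N1 at the transition state. On the carbon side come -0.09 e on C7 at the reactant end of the path and -0.10 e on C7 at the transition state. The remaining end has 0.04 e on C5 at the reactant end of the path and 0.04 e on C5 at the transition state.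

One question remains: how far along the path does the saddle point stand, and how do the two breaking bonds move relative to each other? C7-N4 has covered 42% of the way to its product bond order, and N1-C5 has covered 39% of the way to its product bond order. On average the two breaking bonds stand at 41% of their change in bond order. At the transition state, C7-N4 and N1-C5 are about equally far along. Along the path C7-N4 and N1-C5 change together, and along the path the bonds change in one stage. As to where the saddle point sits between the two ends, the blind forecast that the transition state would be early does not hold: the transition state is central.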